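The forecaster's first thought on seeing `N#Cc1ccc([N:4]=[N+:8]=[N-:2])cc1.C/[CH:3]=[CH:1]\OC(F)(F)F>>C[C@@H:3]1[N:4](c2ccc(C#N)cc2)[N:8]=[N:2][C@@H:1]1OC(F)(F)F` is that the cyano group on the aryl ring should pull electron density out of the nitrogen chain. The step drawn here, read from left to right, is a 1,3-dipolar cycloaddition of an azide to an alkene. Partner A is `N#Cc1ccc([N:4]=[N+:8]=[N-:2])cc1`, which bears N2, N4 and N8, and partner B is `C/[CH:3]=[CH:1]\OC(F)(F)F`, which bears C1 and C3. Let us read the drawing slowly before we go on. N4 carries the aryl ring, N2 is the terminal nitrogen and N8 sits between them. C1 carries the trifluoromethoxy group through its oxygen, and C3 carries the methyl group. Two bonds must form, N4-C3 and N2-C1, and they close a five-membered ring.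

Now we follow the forecaster along that drawing. The forecaster reasoned that partner B would be the electron-rich side, with the oxygen on C1 as its donor. The forecaster thought that the oxygen would push density onto C3, and it thought that C1 would be left as the electrophilic carbon. The forecaster mistook N4 for the electrophilic end of the azide and N2 for its nucleophilic end, when in an azide the substituted nitrogen is the nucleophilic end and the terminal nitrogen is the electrophilic one. The forecaster expected N4-C3 to be the shorter of the two forming bonds at the transition state, and it expected N2-C1 to be the longer one.

The barrier comes next on the whiteboard. The forecaster judged the trifluoromethoxy group a much weaker donor than a simple alkoxy group. It reasoned that the trifluoromethyl part would pull on the oxygen and mute the pairing. A muted pairing should leave the barrier above the complex of the two partners with no special discount. The forecaster pictured the forming bonds as still some way from their final lengths, and it pictured the carbons as already pyramidalizing. It concluded that the transition state would be central.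

Now we open the calculation. The path runs in one stage. We stand at the saddle point and take the new bonds one at a time. The optimised structure has an N4-C3 distance of 2.19 Å at the transition state. The forecast of 2.05 Å for N4-C3 is 0.14 Å shorter than the calculated value and counts as a hit. Across the ring, the computed geometry has an N2-C1 distance of 2.08 Å. The forecast of 2.35 Å for N2-C1 is 0.27 Å longer than the calculated value. The blind forecast that N4-C3 would be the shorter of the two forming bonds at the transition state does not hold: N2-C1 is the shorter. The finished ring has an N4-C3 distance of 1.47 Å at the product end of the path and an N2-C1 distance of 1.48 Å.

For the electrons we turn to bond orders and charges: the charges are IAO charges and the bond orders are of Wiberg's kind, in the IAO basis, at B3LYP-D3(BJ)/def2-SVP. The two new bonds stand at a bond order of 0.31 for N4-C3 at the transition state and a bond order of 0.38 for N2-C1. The bonds that the partners bring along carry a bond order of 1.36 for N4-N8, a bond order of 1.47 for C3-C1 and a bond order of 2.08 for N8-N2. N4-C3 has made 32% of its change in bond order, and N2-C1 has made 39% of its change in bond order. On average the two forming bonds stand at 36% of their change in bond order, with a synchronicity of 0.90 at the transition state. The blind forecast that the transition state would be central does not hold: the transition state is early.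

Next we look at where the charge has gone. Partner A has taken up 0.11 e of charge at the transition state, and partner B has given up 0.11 e of charge at the transition state. Atom by atom, we write down N4 with a charge of -0.25 e at the reactant end of the path and N4 with a charge of -0.19 e at the transition state. Its partner in the new bond shows C3 with a charge of -0.15 e at the reactant end of the path and C3 with a charge of -0.09 e at the transition state. At the other new bond we write N2 with a charge of -0.14 e at the reactant end of the path and N2 with a charge of -0.14 e at the transition state. Beside it goes C1 with a charge of 0.01 e at the reactant end of the path and C1 with a charge of 0.03 e at the transition state.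

That leaves the energies, and we fix one convention for all of them: unless the sentence names something else, read every energy as electronic energy at ωB97M-V/def2-TZVP on geometries from B3LYP-D3(BJ)/def2-SVP in the gas phase and every barrier as measured from the complex of the two partners. From end to end, the step comes to a -23.6 kcal/mol reaction energy at ωB97M-V/def2-TZVP//B3LYP-D3(BJ)/def2-SVP in the gas phase, in electronic energy, between the minima at the two ends of the path. What does it cost to reach the saddle point? Reshaping the azide takes 23.6 kcal/mol of electronic energy to distort partner A into its transition-state shape at B3LYP-D3(BJ)/def2-SVP in the gas phase. The other molecule asks for 9.8 kcal/mol of electronic energy to distort partner B into its transition-state shape at B3LYP-D3(BJ)/def2-SVP in the gas phase. Once the two meet in those shapes, the calculation gives an electronic interaction energy of -17.7 kcal/mol between the two distorted partners at the transition state at B3LYP-D3(BJ)/def2-SVP in the gas phase. On the whiteboard we then write a 15.6 kcal/mol barrier at B3LYP-D3(BJ)/def2-SVP in the gas phase, in electronic energy, above the separated molecules. Beneath it goes a 27.9 kcal/mol barrier at ωB97M-V/def2-TZVP//B3LYP-D3(BJ)/def2-SVP in the gas phase, in electronic energy, above the complex of the two partners. The blind forecast of 20.0 kcal/mol for the barrier in electronic energy above the complex of the two partners at ωB97M-V/def2-TZVP//B3LYP-D3(BJ)/def2-SVP in the gas phase lies 7.9 kcal/mol under the calculated value.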